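Made and broken in `FC(F)(F)c1ccc(C[CH:2]=[O+:6][BH3-:5])cc1>>FC(F)(F)c1ccc(C[CH2:2][O:6][BH2:5])cc1`: H5-C2 forms and B5-H5 breaks. As drawn, from left to right, this step is a hydride shift from boron to carbon in the Lewis adduct of a borane and a carbonyl compound. Notes on the reactant: B5 carries three hydrogens, H5 among them, and is bonded to O6, and O6 is doubly bonded to C2. As drawn, O6 has a formal positive charge and B5 a formal negative charge. C2 carries one hydrogen and a methylene group, and that methylene links it to a benzene ring. The trifluoromethyl group stands on the ring para to the methylene. Mind the connectivity: O6 stands between B5 and C2, and those two have no bond to each other. H5 passes from B5 to C2. In the product, C2 has four neighbours: two hydrogens, the former H5 being one of them, the methylene and O6. C2-O6 drops to a single bond. B5 ends up with three neighbours, two hydrogens and O6, and the product has no formal charges. The zero of every barrier is the reactant at its lowest located minimum; the level is B3LYP-D3(BJ)/def2-SVP throughout, and the kind of energy is electronic; the structures are the gas-phase ones throughout, and a solvent model is laid on them in single-point calculations. This step has a barrier of 15.2 kcal/mol in the gas phase and one of 16.9 kcal/mol in a conductor-like polarizable continuum model of toluene: a change of +1.7 kcal/mol. With 257 steps of this class counted, the shift of the barrier has +1.5 kcal/mol as its median and +1.1 kcal/mol to +1.9 kcal/mol as the span of eight in ten; this step is one of the counted; it lies within that span. Where a further step of this class comes in, to get the barrier in the conductor-like model of toluene, add 1.5 kcal/mol to the one in the gas phase, plus or minus 0.4 kcal/mol, the span's greatest distance from the median; what the margin covers is the shift's spread among the counted steps, not a model's error. With this step's own numbers the rule reads 15.2 kcal/mol plus 1.5 kcal/mol, or 16.7 kcal/mol, while the conductor-like model of toluene gives 16.9 kcal/mol; the gap, 0.2 kcal/mol, lies inside the margin; with nothing added the gap would be 1.7 kcal/mol.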